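Student: When someone quotes "the barrier" of this cycloaddition, which number do they mean?

Let us begin with the drawn structures. The ylide `C/[N+:4]([CH2-:2])=[CH:9]/C#N` has a positively charged N4 that carries a methyl group and lies between two carbon ends: C2 is a bare methylene carrying the formal negative charge, and C9 bears a cyano group. The alkyne `N#C[C:6]#[C:7]C#N` has a cyano group on each of C6 and C7. In the product `C[N:4]1[CH2:2][C:7](C#N)=[C:6](C#N)[C@H:9]1C#N` a five-membered ring has closed. C9-C6 forms and C2-C7 forms, the C6-C7 triple bond drops to a double bond, and the N4-C9 double bond drops to a single bond.

From these structures the forecaster reasoned that two new sigma bonds are bought with one pi bond of each partner. It reasoned that turning a triple bond into a ring alkene conjugated with two cyano groups should release a great deal of energy. For the barrier, the forecaster thought that the two cyano groups put the empty orbital of the alkyne very low, so that the gap to the ylide would be tiny. It expected only a small cost for distorting both partners, with the saddle point slightly above the free molecules.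

Now a convention is needed: what follows is electronic energy at ωB97M-V/def2-TZVP on geometries from B3LYP-D3(BJ)/def2-SVP in the gas phase wherever nothing else is named, with each barrier counted from the separated molecules. For the saddle point the calculation gives a barrier in electronic energy above the separated molecules at ωB97M-V/def2-TZVP//B3LYP-D3(BJ)/def2-SVP in the gas phase that comes to -4.6 kcal/mol. On that quantity, the blind forecast of 4.0 kcal/mol for the barrier in electronic energy above the separated molecules at ωB97M-V/def2-TZVP//B3LYP-D3(BJ)/def2-SVP in the gas phase came out 8.6 kcal/mol too high. The ring closure itself comes with a reaction energy of -79.3 kcal/mol in electronic energy between the separate, relaxed molecules of the two sides at ωB97M-V/def2-TZVP//B3LYP-D3(BJ)/def2-SVP in the gas phase. The blind forecast of -75.0 kcal/mol for the reaction energy in electronic energy between the separate, relaxed molecules of the two sides at ωB97M-V/def2-TZVP//B3LYP-D3(BJ)/def2-SVP in the gas phase came out 4.3 kcal/mol too high.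

Next, the kind of energy. As a start, going from electronic energy to electronic energy with zero-point energy at B3LYP-D3(BJ)/def2-SVP in the gas phase raises the barrier, counted from the separated molecules, by 1.1 kcal/mol. Then going from electronic energy to enthalpy at B3LYP-D3(BJ)/def2-SVP in the gas phase moves the barrier, counted from the separated molecules, by 0.6 kcal/mol, which counts as about the same. The free energy is a different matter: going from electronic energy to free energy (harmonic, 1 atm) at B3LYP-D3(BJ)/def2-SVP in the gas phase raises the barrier, counted from the separated molecules, by 12.3 kcal/mol. The standard state of a free energy for dissolved species is a fixed reference concentration of each species, in place of the fixed pressure used for a gas. With that concentration and the low modes treated after Grimme, one finds a barrier in free energy (low modes after Grimme, 1 M) above the separated molecules at ωB97M-V/def2-TZVP//B3LYP-D3(BJ)/def2-SVP in the gas phase that comes to 6.0 kcal/mol.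

Finally, the starting point of the count. The two partners form a complex on their way to the saddle point, and from there the climb is a barrier in electronic energy above the complex of the two partners at ωB97M-V/def2-TZVP//B3LYP-D3(BJ)/def2-SVP in the gas phase that comes to 1.3 kcal/mol.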